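`C[C:5](=O)[O:3]/[CH:6]=[CH:9]\[C:8](c1ccccn1)=[O:1]>>C[C:5](=O)[O:1]/[C:8](c1ccccn1)=[CH:9]\[CH:6]=[O:3]`

`C[C:5](=O)[O:3]/[CH:6]=[CH:9]\[C:8](c1cccc(F)c1)=[O:1]>>C[C:5](=O)[O:1]/[C:8](c1cccc(F)c1)=[CH:9]\[CH:6]=[O:3]`

The two reactions shown share their class: either one, taken from left to right as drawn, is a 1,5-shift of an acyl group between the two oxygens of an enol ester of a 1,3-dicarbonyl compound.

The single change between the two structures is the group on C8: the 2-pyridyl member has a ring nitrogen directly next to the ring carbon bound to C8, and the 3-fluorophenyl member has an all-carbon ring with fluorine two ring bonds from that carbon. On the left-hand side of each reaction stands an enol ester: the acetyl carbon C5 is bound to O3, O3 to the vinyl carbon C6, C6 is double-bonded to C9, and C9 is joined to the ketone carbon C8, which carries O1 as its carbonyl oxygen. On the right-hand side stands an isomer in which C5 is bound to O1, O1 to C8, C8 is double-bonded to C9, and C6 with O3 is an aldehyde group. In both members O1-C5 forms and O3-C5 breaks. C8-C9 rises to a double bond, C6-O3 rises to a double bond, O1-C8 drops to a single bond and C9-C6 drops to a single bond. The changed group sits on C8 on both sides, directly on an atom whose bonds change. The ring nitrogen and the fluorine stand further off from the atoms whose bonds change.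

A reaction energy is, for both members, the difference between the reactant and the product, each at its lowest located minimum, left-hand side subtracted from right-hand side; reaction energies are ranked with their signs, the more negative being the lower, and not ranked at 1.0 kcal/mol or less apart; the four numbers rest on the structures optimised at B3LYP-D3(BJ)/def2-SVP, on which the harmonic frequencies are computed at the same level; the level B3LYP-D3(BJ)/def2-SVP and the gas phase are common to the four reaction energies; the conditions behind a free energy are an ideal gas at 1 atm for each molecule, and 298.15 K.

The reaction energies in electronic energy are 2.0 kcal/mol (the 2-pyridyl member) and 1.3 kcal/mol (the 3-fluorophenyl member); neither is named as the lower, since 0.7 kcal/mol is too close to call.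

In free energy the 2-pyridyl member shows a reaction energy of 2.5 kcal/mol, the 3-fluorophenyl member one of 1.1 kcal/mol, so that the 3-fluorophenyl member lies 1.4 kcal/mol lower.

The 3-fluorophenyl member's reaction energy less the 2-pyridyl member's equals the energy of an exchange on paper, in which the 3-fluorophenyl member's reaction runs forwards and the 2-pyridyl member's backwards.

On going from electronic energy to free energy the reaction energy of the 2-pyridyl member shifts by +0.5 kcal/mol, the one of the 3-fluorophenyl member by -0.2 kcal/mol: the difference goes from -0.7 kcal/mol to -1.4 kcal/mol, a change of 0.7 kcal/mol.

In this class, where 294 pairs of 224 reactions are counted, 0.4 kcal/mol is the median size of a difference's change, 0.4 kcal/mol that of a reaction energy's shift; in eight pairs out of ten the change is 0.8 kcal/mol or less; a lower member is named in electronic energy in 76 pairs; in free energy that member stays lower in 54, gives way in none, and the call is too close in 22; this pair was itself counted.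

Given a further pair from this class, take the difference as it stands in electronic energy and use that value in free energy: eight pairs out of ten stay within 0.8 kcal/mol; the lower member stays the lower in 54 of 76 pairs that can be ranked; here the difference is no steadier than a single reaction energy, whose median shift is 0.4 kcal/mol against 0.4 kcal/mol; the 0.8 kcal/mol reflects how the differences scatter, not how accurate the harmonic treatment is.

Carried over unchanged, this pair's difference would be off by 0.7 kcal/mol, within the 0.8 kcal/mol allowed; and a ranking is possible in free energy (the 3-fluorophenyl member lower) but not in electronic energy.

How often such an estimate holds was counted on some computed cases of the class; for further cases it may hold less often.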